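In `CC(C)C[C:2]([C:9](C)=[O:3])=[C:6]=[O:4].C[CH:8]=[O:5]>>CC(C)C[C:2]1=[C:9](C)[O:3][C@@H:8](C)[O:5][C:6]1=[O:4]`, the bonds to be made are O3-C8 and C6-O5, and no bond breaks outright.

As drawn, from left to right, this step is a [4+2] cycloaddition of an alpha-oxoketene with a carbonyl compound to a 1,3-dioxin-4-one.

What does each molecule bring to these bonds? The alpha-oxoketene `C[C:9](=[O:3])[C:2](=[C:6]=[O:4])CC(C)C` offers a chain of four atoms: O3, C9, C2 and C6. O3 is double-bonded to C9, C9 is single-bonded to C2, and C2 is double-bonded to C6. C6 carries O4 by a further double bond. The other molecule, `C[CH:8]=[O:5]`, is acetaldehyde, and it offers the two atoms of its carbonyl group, O5 double-bonded to C8.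

What sits at the reacting atoms? C9 carries a methyl group and C2 an isobutyl group. C8 carries a methyl group and a hydrogen. O3 and O5 are terminal atoms, each bonded to one carbon, and C6 has only C2 and O4 as neighbours.

How does the bonding of the chain and the carbonyl group change? O3-C8 forms at one end of the chain and C6-O5 forms at the other. C9-C2 rises to a double bond. O3-C9 drops to a single bond, C2-C6 drops to a single bond, and C8-O5 drops to a single bond.

What is new in the product `C[C:9]1=[C:2](CC(C)C)[C:6](=[O:4])[O:5][C@H:8](C)[O:3]1`? The two new bonds close a ring of six atoms: O3, C8, O5, C6, C2 and C9. C8 now bears two ring oxygens along with its methyl group and its hydrogen, and it is a stereocentre as drawn. C6 now bears O5 beside O4.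

Counted from the separated molecules: electronic energies, gas phase, geometries from B3LYP-D3(BJ)/def2-SVP throughout.

The barrier of this step: 8.9 kcal/mol at M06-2X/def2-TZVP; 7.1 kcal/mol at ωB97M-V/def2-TZVP; the move, -1.8 kcal/mol.

Of its class 44 steps are computed alike: for them that move has a median of -1.6 kcal/mol, and eight of ten lie between -2.1 kcal/mol and -1.2 kcal/mol: this step lies inside that span.

What to allow for on a next step of this class computed alike: 0.5 kcal/mol around the barrier at M06-2X/def2-TZVP with the class's median added, as in eight of ten or more of these steps.

For this step the sum is 7.3 kcal/mol and the barrier at ωB97M-V/def2-TZVP 7.1 kcal/mol: 0.2 kcal/mol apart, within the allowance; without the median added the miss is 1.8 kcal/mol; this step is itself among the 44 steps counted.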